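Start with the groups on the reacting atoms of the azomethine ylide `C/[N+:9]([CH2-:1])=[CH:7]\C` and the terminal alkyne `CCCC[C:4]#[CH:8]`. In the ylide, N9 carries a formal positive charge and a methyl group. C1 is a bare methylene end with a formal negative charge. C7 is joined to N9 by a double bond and bears a methyl group and a hydrogen. In the alkyne, C4 bears a butyl chain and C8 bears a hydrogen. Each molecule therefore brings one substituted reacting carbon and one unsubstituted reacting carbon.

Which atoms can pair? C1 and C7 are the two ends of the ylide, and C4 and C8 are the two ends of the alkyne. Each end of the one must find an end of the other, and two pairings exist. One is the substituted carbon at substituted carbon path: `C/[N+:9]([CH2-:1])=[CH:7]\C.CCCC[C:4]#[CH:8]>>CCCC[C:4]1=[CH:8][CH2:1][N:9](C)[C@H:7]1C`. Here C7-C4 forms and C1-C8 forms. The other is the substituted carbon at unsubstituted carbon path: `C/[N+:9]([CH2-:1])=[CH:7]\C.CCCC[C:4]#[CH:8]>>CCCC[C:4]1=[CH:8][C@@H:7](C)[N:9](C)[CH2:1]1`. Here C7-C8 forms and C1-C4 forms. On both paths, C7-N9 drops to a single bond, and the reacting atoms form a ring of five atoms at the transition state.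

What separates the two products as drawn? In `CCCC[C:4]1=[CH:8][CH2:1][N:9](C)[C@H:7]1C`, C4 and C7 are neighbours in the ring. In `CCCC[C:4]1=[CH:8][C@@H:7](C)[N:9](C)[CH2:1]1`, C8 stands between them. Each ring holds N9, C1, C7, C4 and C8, and C4-C8, drawn as a triple bond in the alkyne, stands as a double bond in each product.

Which pairing should have the lower barrier? The forecaster reasoned that alkyl groups alone would give only a weak electronic push toward either pairing. It thought that the alkyl group on C7 would push ylide density toward C1 and, probably mistakenly, that the butyl group would make C8 the more accepting end (an alkyl donor usually makes the terminal alkyne carbon the more nucleophilic end). The forecaster assumed that this would slightly favour C7 bonding to C4. It reasoned that the methyl on C7 would then press against the butyl chain on C4. It judged that C7 bonding to C8 would move the butyl chain away from the methyl and that this relief would outweigh the electronic preference. The forecaster expected that the substituted carbon at unsubstituted carbon path would have the lower barrier.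

Here the level is ωB97M-V/def2-TZVP//B3LYP-D3(BJ)/def2-SVP in the gas phase, energies are told in electronic energy and a barrier is measured from the separated molecules, save where something else is named. The blind forecast that the substituted carbon at unsubstituted carbon path would have the lower barrier does not hold: the barrier in electronic energy above the separated molecules at ωB97M-V/def2-TZVP//B3LYP-D3(BJ)/def2-SVP in the gas phase on the substituted carbon at unsubstituted carbon path, -0.9 kcal/mol, and that on the substituted carbon at substituted carbon path, -0.9 kcal/mol, are about the same.

How far apart do the two barriers stand? The barrier in electronic energy above the separated molecules at ωB97M-V/def2-TZVP//B3LYP-D3(BJ)/def2-SVP in the gas phase of the substituted carbon at substituted carbon path and that of the substituted carbon at unsubstituted carbon path lie 0.0 kcal/mol apart, which counts as about the same. The substituted carbon at substituted carbon path and the substituted carbon at unsubstituted carbon path lie too close to name a winner.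

What do the two saddle points look like? By bond order is meant the Wiberg bond order in the IAO basis, by charge the IAO charge, at B3LYP-D3(BJ)/def2-SVP. The transition state is early in both paths. Each path makes two new bonds, and the next question is how far each has come. C7-C4 stands at 15% of its change in bond order at the transition state of the substituted carbon at substituted carbon path, and C1-C8 stands at 16% of its change in bond order. At the transition state of the substituted carbon at substituted carbon path, C1-C8 and C7-C4 are about equally far along. The rival pairing gets the same question. C7-C8 stands at 16% of its change in bond order at the transition state of the substituted carbon at unsubstituted carbon path, and C1-C4 stands at 16% of its change in bond order. At the transition state of the substituted carbon at unsubstituted carbon path, C1-C4 and C7-C8 are about equally far along.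

How is charge spread over the ylide ends? The two paths are about the same in the charge on C7 and the charge on C1, all at the transition state. The alkyne ends come next, and here the two carbons can be read path by path. The calculation has -0.07 e on C4 at the transition state of the substituted carbon at substituted carbon path, beside -0.27 e on C8. The rival saddle point shows -0.05 e on C4 at the transition state of the substituted carbon at unsubstituted carbon path, beside -0.29 e on C8.

Where do the two products lie? The reaction energy in electronic energy between the separate, relaxed molecules of the two sides at ωB97M-V/def2-TZVP//B3LYP-D3(BJ)/def2-SVP in the gas phase on the substituted carbon at unsubstituted carbon path, -91.1 kcal/mol, and that on the substituted carbon at substituted carbon path, -91.4 kcal/mol, are about the same. One comparison of barriers remains. The barrier in electronic energy above the separated molecules at B3LYP-D3(BJ)/def2-SVP in the gas phase on the substituted carbon at unsubstituted carbon path, -2.8 kcal/mol, and that on the substituted carbon at substituted carbon path, -2.9 kcal/mol, are about the same.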